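The two starting molecules are the diene `F[C:6]([CH:8]=[CH2:4])=[CH2:7]` and the alkene `N#C/[CH:2]=[CH:1]/Cl`. In the diene, fluorine sits on the inner carbon C6, and the two methylene ends are C7, joined to C6, and C4, joined to C8. In the alkene, C2 carries the cyano group and C1 carries chlorine.

Which bonds can be made? In every case the four carbons of the diene and the two of the alkene close a ring, and the reacting atoms form a ring of six atoms at the transition state. The fork lies in which end meets which. On the two meta paths, C4-C1 forms and C7-C2 forms, as written in `F[C:6]([CH:8]=[CH2:4])=[CH2:7].N#C/[CH:2]=[CH:1]/Cl>>N#C[C@@H:2]1[CH2:7][C:6](F)=[CH:8][CH2:4][C@H:1]1Cl`. On the two para paths, C4-C2 forms and C7-C1 forms, as written in `F[C:6]([CH:8]=[CH2:4])=[CH2:7].N#C/[CH:2]=[CH:1]/Cl>>N#C[C@H:2]1[CH2:4][CH:8]=[C:6](F)[CH2:7][C@@H:1]1Cl`. Each pairing comes in an exo and an endo shape, which gives four paths: exo meta, endo para, endo meta and exo para.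

What would one expect from the structures alone? The forecaster reasoned that the cyano group pulls electrons from the alkene, so that C1 should be the carbon left poorest. It thought that fluorine feeds lone-pair density into the diene and that C7 should receive the greater part of it. Joining C7 to C1 is what the para paths do, so the forecaster expected both meta paths to have the greater barriers. For the second choice, the forecaster argued that the endo shape should let the cyano group overlap with the developing ring, while the exo shape would offer chlorine in its place and should gain nothing by it. The forecaster judged the pairing of the ends to be the weightier of the two effects.

How long are the new bonds at each saddle point? The optimised exo meta structure shows lengths of 2.13 Å for C4-C1 and 2.39 Å for C7-C2 at the transition state of the exo meta path. For the endo para structure, C4-C2 at the transition state of the endo para path, 2.33 Å, is longer than C7-C1, 2.18 Å. The endo meta structure has lengths of 2.21 Å for C4-C1 and 2.29 Å for C7-C2 at the transition state of the endo meta path. In the fourth structure, C7-C1 at the transition state of the exo para path, 2.12 Å, is shorter than C4-C2, 2.42 Å.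

How far have these bonds come? Here the bond orders are of Wiberg's kind, in the IAO basis, at B3LYP-D3(BJ)/def2-SVP. By that count, the two forming bonds have made 36% of their change in bond order on average at the transition state of the exo meta path, and the two forming bonds have made 35% of their change in bond order on average at the transition state of the endo para path. On the position of the saddle point along the path, the transition state is early in all four paths. For one member the pair of bonds can be set side by side: C4-C1 and C7-C2 are about equally far along at the transition state of the endo meta path.

How evenly do the six bonds change on each path? The calculation ranks the four, in rising order of the synchronicity at the transition state: the exo para path, 0.80; the exo meta path, 0.86, and the endo para path, 0.87, about the same; the endo meta path, 0.94.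

How high are the barriers? A convention comes before the energies: unless something else is named, an energy here is an electronic energy at ωB97M-V/def2-TZVP on geometries from B3LYP-D3(BJ)/def2-SVP in the gas phase, and a barrier is counted from the separated molecules. The ranking: the blind forecast that the barriers would rise in the order the endo para path, the exo para path, the endo meta path and the exo meta path does not hold: in rising order of the barrier in electronic energy above the separated molecules at ωB97M-V/def2-TZVP//B3LYP-D3(BJ)/def2-SVP in the gas phase: the exo para path, 20.7 kcal/mol; the endo para path, 21.8 kcal/mol, and the exo meta path, 22.0 kcal/mol, and the endo meta path, 22.2 kcal/mol, about the same.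

What does ring closure release? The four products are set out in rising order of the reaction energy in electronic energy between the separate, relaxed molecules of the two sides at ωB97M-V/def2-TZVP//B3LYP-D3(BJ)/def2-SVP in the gas phase: the endo para path, -48.8 kcal/mol, and the exo para path, -48.8 kcal/mol, and the endo meta path, -48.7 kcal/mol, and the exo meta path, -48.7 kcal/mol, about the same.

What spread do the four barriers cover? The computed values leave a range of 1.5 kcal/mol between the lowest and the highest value of the barrier in electronic energy above the separated molecules at ωB97M-V/def2-TZVP//B3LYP-D3(BJ)/def2-SVP in the gas phase in the series. Between the two exo shapes, the barrier in electronic energy above the separated molecules at ωB97M-V/def2-TZVP//B3LYP-D3(BJ)/def2-SVP in the gas phase of the exo meta path lies 1.3 kcal/mol above that of the exo para path.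

Which of the two para shapes does the calculation put in front? On this question the exo para path is favoured over the endo para path, of the paths computed, and the barrier in electronic energy above the separated molecules at ωB97M-V/def2-TZVP//B3LYP-D3(BJ)/def2-SVP in the gas phase of the endo para path lies 1.1 kcal/mol above that of the exo para path.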